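`COC(=O)c1ccc([C:8]2=[CH:9][C:7](=O)[C@H:1]2OC)cc1`

C7-C1 breaks, C7-C9 rises to a double bond, C8-C1 rises to a double bond, and C9-C8 drops to a single bond. Those four changes are the whole job: one molecule goes in, one comes out, and no second reagent takes part. With the labels on, the reaction is `COC(=O)c1ccc([C:8]2=[CH:9][C:7](=O)[C@H:1]2OC)cc1>>COC(=O)c1ccc(/[C:8]([CH:9]=[C:7]=O)=[CH:1]\OC)cc1`.

Take the starting material first. The molecule `COC(=O)c1ccc([C:8]2=[CH:9][C:7](=O)[C@H:1]2OC)cc1` has a four-membered ring, all carbon, with a ketone in it. Now walk round that ring by label. C7 is the carbonyl carbon and carries the ring's ketone oxygen. C9 carries one hydrogen and is the alkene carbon next to C7. C8 is the other alkene carbon, and it carries the aryl group: a benzene ring with a methyl ester at the para position. C1 is the saturated ring carbon, bonded to both C7 and C8. It carries one hydrogen and a methoxy group, and it is the one stereocentre in the molecule. So the methoxy group stands right next to the carbonyl carbon, and the aryl group stands on the neighbouring ring carbon.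

The product `CO/[CH:1]=[C:8](/[CH:9]=[C:7]=O)c1ccc(C(=O)OC)cc1` has the same atoms, now in an open chain. Read along it from the oxygen end: the carbonyl oxygen, C7, C9, C8, C1, and then the methoxy oxygen. The oxygen stays on C7, which now ends the chain. C9 keeps its hydrogen and lies between C7 and C8. C8 keeps the aryl group, and C1 keeps its hydrogen and its methoxy group. The ester group and the benzene ring come through as drawn, untouched. C1 is an alkene carbon in the product, and its double bond is drawn with a defined geometry.

As drawn, this reaction is an electrocyclic ring opening of a cyclobutenone to a vinylketene; a card of that class is counted over 45 such reactions that we have computed ourselves, each with a path that joins its two ends; all of them are computed here along the path that forms the new stereogenic double bond in the (Z) form, start from a cyclobutenone with a group at position 4, and have an aryl or hetaryl group as their varied group; the same holds of this reaction, which is not one of them. At ωB97M-V/def2-TZVP//B3LYP-D3(BJ)/def2-SVP in the gas phase, all energies are electronic; a barrier counts from the minimum at the reactant end of the path. Eight of ten barriers of the card lie between 21.7 kcal/mol and 32.7 kcal/mol; the median, 26.0 kcal/mol, is the estimate for this reaction. With each member left out in turn, the median of the others misses its barrier by 3.2 kcal/mol on the mean and comes within two kcal/mol for 42% of them. For this reaction the calculation gives a barrier of 25.5 kcal/mol. This barrier lies inside the span in which eight of ten of the card's barriers lie. The estimate missed by 0.5 kcal/mol, too high; that is smaller than the card's mean error of 3.2 kcal/mol. At the saddle point, C7-C1 measures 2.09 Å to 2.17 Å in eight of ten of the card's reactions; the estimate, their median, is 2.13 Å, the calculated length 2.08 Å, 0.05 Å apart. Judged by how far the bond changes have come, the transition state is central.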